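A: In `C[C@@H:1]1[CH:2]=[C:3](C(F)(F)F)[CH2:8][N:4]=[N:7]1>>C/[CH:1]=[CH:2]/[C:3](C(F)(F)F)=[CH2:8].[N:4]#[N:7]` the bonds that have to break are C1-N7 and C8-N4, and no new bond has to be made between atoms that stood apart.

B: What does the reactant look like around those two bonds?

A: `C[C@@H:1]1[CH:2]=[C:3](C(F)(F)F)[CH2:8][N:4]=[N:7]1` is a six-membered ring that runs C1, C2, C3, C8, N4, N7 and back to C1. C1 carries the methyl group and one hydrogen, C2 carries one hydrogen, C3 carries the trifluoromethyl group, and C8 is a methylene carbon. The ring holds two double bonds, C2-C3 and N4-N7.

B: So both nitrogens leave as one unit?

A: Yes. N4 and N7 stay bonded to each other, and each gives up its one bond to carbon. N4-N7 rises to a triple bond, and that is `N#N`.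

B: And what is left of the ring?

A: A chain of four carbons remains: C1, C2, C3, C8. C1-C2 rises to a double bond. C3-C8 rises to a double bond. C2-C3 drops to a single bond. That chain is `[CH2:8]=[C:3](/[CH:2]=[CH:1]/C)C(F)(F)F`, a diene with the trifluoromethyl group on C3 and the methyl group on C1.

B: Does any hydrogen change its carbon?

A: None does. C8 keeps both of its hydrogens and becomes a methylene end of the diene.

B: What happens to the stereocentre at C1?

A: It is gone. In the ring C1 has four different neighbours, and in the diene it is a double-bonded carbon with the methyl group and one hydrogen. The drawing has C1-C2 as a trans double bond, with the methyl group on C1 across from C3 on C2.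

B: How many molecules come out of the one ring?

A: Two, the diene and the nitrogen molecule.

B: How high is the barrier to all this?

A: Each number in a solvent rests on single points at the gas-phase geometries, in electronic energy at B3LYP-D3(BJ)/def2-SVP, and is set against the gas phase; the barrier is counted from the minimum at the reactant end of the path; up to 0.5 kcal/mol counts as about the same.

A: The calculation finds a barrier of 8.7 kcal/mol in the gas phase.

A: For acetonitrile, the conductor-like model raises the barrier by 1.6 kcal/mol; SMD raises it by 2.2 kcal/mol.

A: For toluene, the conductor-like model raises the barrier by 0.9 kcal/mol; SMD raises it by 1.2 kcal/mol.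

A: Of the two solvents in the conductor-like model, acetonitrile gives the higher barrier, by 0.7 kcal/mol.

A: By charge is meant the IAO charge.

A: The labelled atoms as drawn are C1, C2, C3, C8, N4 and N7: C1-N7 and C8-N4 break, C1-C2 and C3-C8 rise to double bonds, C2-C3 drops to a single bond and N4-N7 rises to a triple bond.

A: Signs aside, the labelled atoms bear about as much charge at the transition state as at the reactant end of the path: within 0.10 e.

A: Of every 100 of the 8,461 steps computed alike whose labelled atoms bear about as much charge, signs aside, at the transition state, within 0.10 e, acetonitrile in the conductor-like model lowers the barrier in 54, leaves it about the same in 33 and raises it in 13: this step is one of the 13 with the higher barrier; in SMD acetonitrile raises this step's barrier.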